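Notes to self on the two ways this ring can come apart. Start with the drawing, `[H]/N=[c:5]1\[n:8][c:6](C)[c:1]1=O`. It is a ring of four atoms: C1, C5, N8 and C6. C1 carries the carbonyl oxygen outside the ring. C5 carries the imino group, also outside the ring. C6 carries the methyl group and is drawn with a double bond to N8. Each ring atom has two ring neighbours: C1 is joined to C5 and C6, and N8 is joined to C5 and C6.

The fork. Path 1 is `[H]/N=[c:5]1\[n:8][c:6](C)[c:1]1=O>>C[C:6]([N:8]=[C:5]=N)=[C:1]=O`. Here C1-C5 breaks and nothing leaves, giving the open chain `C[C:6](=[C:1]=O)[N:8]=[C:5]=N`, with a ketene arm at C1 and a carbodiimide arm reached through N8, both on C6. Path 2 is `[H]/N=[c:5]1\[n:8][c:6](C)[c:1]1=O>>C[C:6]#[N:8].N=[C:5]=[C:1]=O`. Here C1-C6 breaks and C5-N8 breaks, giving two fragments: the nitrile `CC#N` with the methyl group, and the cumulene `N=C=C=O`. In either path the reacting atoms form a ring of four atoms at the transition state.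

What would one say from the structures alone? The forecaster reasoned that path 1 has to stretch only a single ring bond. It thought that the orbitals needed for the two growing cumulene arms are already in place in the starting ring. For path 2 the forecaster argued that two ring bonds must weaken at once while the leaving fragment rehybridizes toward a triple bond and the remaining fragment straightens out. The forecaster judged that a stable nitrile would help the products but would not spare the transition state that double demand. The forecaster expected that path 1 would have the clearly lower barrier.

Convention for the energies: what follows is electronic energy at ωB97M-V/def2-TZVP on geometries from B3LYP-D3(BJ)/def2-SVP in the gas phase wherever nothing else is named, with each barrier counted from the minimum at the reactant end of the path. On which barrier sits where: the blind forecast that path 1 would have the lower barrier holds: the barrier in electronic energy above the minimum at the reactant end of the path at ωB97M-V/def2-TZVP//B3LYP-D3(BJ)/def2-SVP in the gas phase on path 1, 40.7 kcal/mol, is lower than that on path 2, 52.3 kcal/mol. As for the size of the difference, the blind forecast of 10.0 kcal/mol for the gap by which path 1 would lie below the other, both barriers taken in electronic energy above the minimum at the reactant end of the path at ωB97M-V/def2-TZVP//B3LYP-D3(BJ)/def2-SVP in the gas phase, came out 1.6 kcal/mol too small, which counts as a hit.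

Now the verdict from the barriers themselves. In the calculation, the barrier in electronic energy above the minimum at the reactant end of the path at ωB97M-V/def2-TZVP//B3LYP-D3(BJ)/def2-SVP in the gas phase of path 2 lies 11.6 kcal/mol above that of path 1. Path 1 is favoured over path 2, of the paths computed.

Next, how far the bonds have come at each saddle point. A note on the measure: bond orders are Wiberg bond orders in the IAO basis, at B3LYP-D3(BJ)/def2-SVP. For the single breaking bond, C1-C5 stands at 66% of its change in bond order at the transition state of path 1. Turning to path 2, C1-C6 stands at 56% of its change in bond order at the transition state of path 2, while C5-N8 stands at 83% of its change in bond order. Put as a sequence, C5-N8 is further along than C1-C6 at the transition state of path 2. The optimised saddle point there shows a synchronicity of 0.81 at the transition state of path 2. On position along the path, the transition state is late in both paths.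

Then the product side, worth keeping next to the barriers: the reaction energy in electronic energy between the minima at the two ends of the path at ωB97M-V/def2-TZVP//B3LYP-D3(BJ)/def2-SVP in the gas phase on path 1, 4.0 kcal/mol, is lower than that on path 2, 33.6 kcal/mol.

Last, the same barriers at the level of the geometries, for my own check on how the numbers move with the method. Path 1 has a barrier of 35.5 kcal/mol in electronic energy above the minimum at the reactant end of the path at B3LYP-D3(BJ)/def2-SVP in the gas phase on path 1. Path 2 has a barrier of 46.8 kcal/mol in electronic energy above the minimum at the reactant end of the path at B3LYP-D3(BJ)/def2-SVP in the gas phase on path 2.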